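Exam question: which bonds change in the step `C[C@H:8](c1ccccc1)[CH2:3][O:9][CH:5]=[O:6]>>C[C:8](c1ccccc1)=[CH2:3].[O:9]=[CH:5][OH:6]`, how far has each one moved at the transition state, and how high is the barrier?

C8 carries a methyl group, a phenyl ring, H8 and the methylene carbon C3. C3 bears O9, the ester oxygen of a formate group, and O9 is joined to C5, which has a double bond to O6. From the drawing, H8-O6 forms while H8-C8 and C3-O9 break. On the same drawing, C8-C3 rises to a double bond, O9-C5 rises to a double bond and C5-O6 drops to a single bond. The reacting atoms form a ring of six atoms at the transition state.

The step drawn here, read from left to right, is an ester pyrolysis (syn elimination of an acid from a carboxylic or carbonic ester).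

The forecaster reasoned that no intermediate was plausible, so the path should run in one stage. The forecaster argued that a strong carbon-hydrogen bond and a carbon-oxygen bond would have to loosen at once, which should cost energy. It reasoned that the phenyl ring and the methyl group on C8 would lower that cost, and it expected further help from the conjugated alkene. The forecaster reasoned that cleaving C3-O9 would put positive character on a primary carbon, whereas moving H8 to O6 would put negative character on the benzylic C8. The forecaster concluded that H8-O6 should change before C3-O9. The forecaster judged that bond making and bond breaking would balance, so the transition state should be central.

Now to the calculation, where energies are given in electronic energy at B3LYP-D3(BJ)/def2-SVP in the gas phase, unless something else is named, and a barrier is counted from the minimum at the reactant end of the path. Bond orders are Wiberg bond orders in the IAO basis and charges are IAO charges.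

Take H8 and C3-O9 along the computed path: 2% into the stretch of the path in which the bonds change, the electronic energy at B3LYP-D3(BJ)/def2-SVP in the gas phase stands at 14.6 kcal/mol above the minimum at the reactant end of the path; H8-O6 is 1.83 Å long (bond order 0.05), H8-C8 is 1.09 Å long (0.85), C3-O9 is 1.46 Å long (0.90).

Where does the transition state lie? The transition state lies at 70% of the stretch of the path in which the bonds change. As for its character, the blind forecast that the transition state would be central holds: the three forming and breaking bonds have made 53% of their change in bond order at the transition state, on average: by that measure (under 40% early, over 60% late) it is central; where it lies on the way, in per cent of the stretch, is another measure.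

How high is the climb to that saddle point? The calculation gives a 52.0 kcal/mol barrier in electronic energy above the minimum at the reactant end of the path at ωB97M-V/def2-TZVP//B3LYP-D3(BJ)/def2-SVP in the gas phase. The path itself carries a 47.1 kcal/mol barrier in electronic energy above the minimum at the reactant end of the path at B3LYP-D3(BJ)/def2-SVP in the gas phase. The blind forecast of 43.0 kcal/mol for the barrier in electronic energy above the minimum at the reactant end of the path at B3LYP-D3(BJ)/def2-SVP in the gas phase was 4.1 kcal/mol too low. The blind forecast that the path would run in one stage holds: the path runs in one stage.

Do the bonds change together or one after the other? H8-O6 is half changed at 70% of the stretch of the path in which the bonds change; H8-C8 is half changed at 69% of that stretch; C3-O9 is half changed at 68% of that stretch. C3-O9 and H8-C8 are about equally far along at the transition state. Turning to the sequence, the blind forecast that H8-O6 would change before C3-O9 along the path stays open: the calculation does not settle it.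

Beyond the transition state, H8 and O9 come up again: 74% into the stretch of the path in which the bonds change, the electronic energy at B3LYP-D3(BJ)/def2-SVP in the gas phase stands at 44.6 kcal/mol above the minimum at the reactant end of the path; H8-O6 is 1.16 Å long (bond order 0.53), H8-C8 is 1.47 Å long (0.27), C3-O9 is 1.98 Å long (0.29).

At 74% of that stretch the path is not yet at its end: the energy there lies 37.3 kcal/mol above the minimum at the product end of the path. The step has a reaction energy in electronic energy between the minima at the two ends of the path at B3LYP-D3(BJ)/def2-SVP in the gas phase that comes to 7.3 kcal/mol.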